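Look at the two structures with me, `C[C@@]1([C-]=N)[CH+]N1` on the left and `C[C@@]1(C#N)CN1` on the right, as a forecaster saw them with no number at hand. The forecaster thought at once of charge: to the forecaster the reactant was a costly species with a carbanion and a carbocation in one small molecule. The forecaster pictured the product as a neutral molecule in which both charges are quenched. The forecaster concluded that the driving force would be enormous. It reasoned that the hydrogen is acidic where it sits and would land on an electron-deficient carbon, so that both sides should pull the same way, but this reasoning was mistaken: an acidic hydrogen seeks an electron-rich site, and as drawn this one moves formally as a hydride.

What did that mean for the saddle point? The forecaster expected a transition state that looks like the reactant. The bond from nitrogen to hydrogen should be only slightly stretched, and the new bond from carbon to hydrogen should still be long. The forecaster thought that the cyclic arrangement of the reacting atoms would cost some angular distortion, and it expected that cost to keep the barrier from vanishing. The forecaster judged that the quenching of charge would outweigh it, so the barrier should come out low.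

Now read the drawing yourself. Here is the labelled step: `C[C@]1([C-:6]=[NH:3])N[CH+:5]1>>C[C@]1([C:6]#[N:3])N[CH2:5]1`. As drawn, C6 carries a negative formal charge and C5 a positive one. N3-H3 breaks, C5-H3 forms, and the reacting atoms make a ring of five atoms at the transition state. The product is one molecule, with a cyano group on the three-membered ring.

Where does the hydrogen sit in each picture? The calculation gives an N3-H3 distance of 1.02 Å in the reactant as the data set optimised it, and a C5-H3 distance of 1.08 Å in the product as the data set optimised it. At the saddle point the calculation finds 1.41 Å for N3-H3 and 1.58 Å for C5-H3 at the transition state.

How much of each bond is there? A word on terms: by bond order is meant the Wiberg bond order in the IAO basis, by charge the IAO charge, at B3LYP-D3(BJ)/def2-SVP on the data set's geometries. The calculation gives a bond order of 0.42 for N3-H3 at the transition state and a bond order of 0.51 for C5-H3. On the two as a pair: the two forming and breaking bonds have made 52% of their change in bond order on average. The bond of the cyano group to be shows a bond order of 2.37 for C6-N3.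

And the charges that caught the forecaster's eye? In the calculation you find -0.28 e on C5 in the reactant as the data set optimised it and 0.28 e on H3. The saddle point shows -0.17 e on C5 at the transition state and 0.16 e on H3.

Now you need energies, and a convention for them: unless something else is named, an energy here is an enthalpy at ωB97X-D3/def2-TZVP in the gas phase, and a barrier is counted from the reactant as the data set optimised it. Bond orders, charges and any energy named at B3LYP-D3(BJ)/def2-SVP are ours, on the geometries of the data set of Grambow, Pattanaik and Green; the energies at ωB97X-D3/def2-TZVP are that set's own; it checked that the motion of the imaginary mode fits the bonds that change, and it reports no path followed down from the saddle point. The data set lists this step in the opposite direction: the side told here as the reactant is the one that it lists as the product, and the barrier told here is counted from the data set's own energies of the saddle point and of that side.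

How high is the climb? The calculation gives a barrier of 54.2 kcal/mol in enthalpy at ωB97X-D3/def2-TZVP in the gas phase (above the reactant as the data set optimised it). For the balance between the two sides it gives a -83.1 kcal/mol reaction energy in enthalpy at ωB97X-D3/def2-TZVP in the gas phase (between the two sides as the data set optimised them). For the way back it gives a 137.3 kcal/mol reverse barrier in enthalpy at ωB97X-D3/def2-TZVP in the gas phase (above the product as the data set optimised it).

That leaves the verdicts, item by item. On the barrier: the blind forecast of 6.0 kcal/mol for the barrier in enthalpy at ωB97X-D3/def2-TZVP in the gas phase (above the reactant as the data set optimised it) was 48.2 kcal/mol too low. On the look of the saddle point: the blind forecast that the transition state would be early does not hold: this is a central transition state. On the breaking bond: the blind forecast of 1.12 Å for N3-H3 at the transition state was 0.29 Å too short. On the forming bond: the forecast of 1.55 Å for C5-H3 was 0.03 Å too short, which counts as a hit.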